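`C[C:7]1=[C:8](c2ccc([N+](=O)[O-])cc2)[CH2:9][CH:3]=[CH:6][CH2:1]1`

What does exchanging the 4-nitrophenyl group on C8 for a phenoxy group do to the barrier and to the transition state of the loss of H9 and H1 from the ring?

The step, written for the 4-nitrophenyl member, is `C[C:7]1=[C:8](c2ccc([N+](=O)[O-])cc2)[CH2:9][CH:3]=[CH:6][CH2:1]1>>C[c:7]1[c:8](-c2ccc([N+](=O)[O-])cc2)[cH:9][cH:3][cH:6][cH:1]1.[H][H]`; the phenoxy member starts from `C[C:7]1=[C:8](Oc2ccccc2)[CH2:9][CH:3]=[CH:6][CH2:1]1`. The two reactants differ in the group on C8 and in nothing else. In the 4-nitrophenyl member a carbon of the benzene ring is attached to C8; in the phenoxy member an oxygen is. C8 carries neither of the hydrogens that leave. It is joined to C9, which carries H9, and to C7, which carries the methyl group; C7 in turn is joined to C1, which carries H1. The varied group therefore stands beside C9, while C7 lies between C8 and C1. H9-C9 and C1-H1 break, and H9-H1 forms.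

Three questions are open. How high is the barrier in each member? Does H9-C9, the bond beside the group, stand at a different stage from C1-H1 at the transition state? Where does the step end in each case?

For the energies, barriers are counted from the reactant at its lowest located minimum; unless something else is named they are given in electronic energy, in the gas phase, at ωB97M-V/def2-TZVP//B3LYP-D3(BJ)/def2-SVP. On the barrier, the calculation finds that from the 4-nitrophenyl member to the phenoxy member the barrier in electronic energy above the reactant at its lowest located minimum at ωB97M-V/def2-TZVP//B3LYP-D3(BJ)/def2-SVP in the gas phase goes up by 2.4 kcal/mol, from 49.8 kcal/mol to 52.2 kcal/mol.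

The transition states come next, starting with the bond beside the group. For the progress of each bond, bond orders are Wiberg bond orders in the IAO basis, at B3LYP-D3(BJ)/def2-SVP. H9-C9 has C1-H1 as its counterpart at the other reacting carbon. H9-C9 at the transition state of the 4-nitrophenyl member, 1.51 Å, and C1-H1, 1.51 Å, are about the same. In terms of progress, at the transition state of the 4-nitrophenyl member, C1-H1 and H9-C9 are about equally far along. Turning to the phenoxy member, H9-C9 at the transition state of the phenoxy member, 1.51 Å, and C1-H1, 1.50 Å, are about the same. Its progress is given by the same pair of bonds: at the transition state of the phenoxy member, H9-C9 and C1-H1 are about equally far along.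

Then comes the bond that forms, H9-H1, and the evenness of the change across all three bonds. The two members are about the same in the H9-H1 distance, the H9-C9 distance, the C1-H1 distance, the mean share of their change in bond order that the three forming and breaking bonds have made and the synchronicity, all at the transition state. How do the two saddle points stand on the path? The transition state is central in both members.

The step ends in `Cc1ccccc1-c1ccc([N+](=O)[O-])cc1` or `Cc1ccccc1Oc1ccccc1`, each with `[H][H]`. For these products, the reaction energy in electronic energy between the separate, relaxed molecules of the two sides at ωB97M-V/def2-TZVP//B3LYP-D3(BJ)/def2-SVP in the gas phase for the 4-nitrophenyl member, 1.8 kcal/mol, is lower than that for the phenoxy member, 3.2 kcal/mol. One pair of barriers remains: the barrier in electronic energy above the reactant at its lowest located minimum at B3LYP-D3(BJ)/def2-SVP in the gas phase for the 4-nitrophenyl member, 45.6 kcal/mol, is lower than that for the phenoxy member, 48.3 kcal/mol.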